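Bonds to make and break in `C[SiH:4](C)[CH2:5]/[CH:9]=[CH:2]/c1cc(F)cc(F)c1>>C[SiH:4](C)[C@H:2](c1cc(F)cc(F)c1)[CH:9]=[CH2:5]`: Si4-C2 forms and Si4-C5 breaks. Note to self: read the labels off slowly here, one atom at a time, since the whole step is a matter of which carbon holds silicon.

Left side: Si4 carries two methyl groups and one hydrogen, and its fourth bond goes to the methylene carbon C5. C5 is joined to C9 by a single bond, C9 is joined to C2 by a double bond, and C2 holds the aryl ring, a phenyl with two fluorine atoms, both meta to the point of attachment. C5 and the aryl ring are drawn trans across that double bond, and neither carbon of the double bond is bonded to silicon.

Right side: Si4 is bonded to C2, which also carries the aryl ring, one hydrogen and C9. C9 keeps its place in the middle of the chain, and C5 is now a terminal methylene end. C2 has four different groups on it, so the product as drawn has a stereocentre there, written with a defined configuration. The left side has no such centre.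

So C5, C9 and C2 are the same three carbons on both sides, and silicon trades one end of that chain for the other. C5-C9 rises to a double bond and C9-C2 drops to a single bond in the same step. Nothing leaves and nothing comes in, neither side has a formal charge, and the methyl groups, the hydrogen on silicon and the aryl ring keep their bonds as drawn.

How high is the pass for carrying silicon from one end to the other?

No structure was relaxed in a solvent: each number there rests on single points at the gas-phase geometries and is set against the gas phase; energies are electronic, at B3LYP-D3(BJ)/def2-SVP, the barrier counted from the minimum at the reactant end of the path; 0.5 kcal/mol or less counts as about the same. In the calculation, this shift of Si4 from C5 to C2 carries a barrier of 47.2 kcal/mol in the gas phase. For acetonitrile, the conductor-like model lowers the barrier by 1.5 kcal/mol; SMD lowers it by 1.3 kcal/mol. For toluene, the conductor-like model lowers the barrier by 0.8 kcal/mol; SMD lowers it by 0.1 kcal/mol: the second counts as about the same as in the gas phase. In the conductor-like model the barrier comes out 0.7 kcal/mol lower in acetonitrile than in toluene. By charge is meant the IAO charge. The labelled atoms are Si4, C5, C9 and C2 as drawn: Si4-C2 forms, Si4-C5 breaks, C5-C9 rises to a double bond and C9-C2 drops to a single bond. Signs aside, the labelled atoms bear 0.17 e more charge at the transition state than at the reactant end of the path. Of every 100 steps computed alike whose labelled atoms bear over 0.10 e more charge, signs aside, at the transition state, acetonitrile in the conductor-like model lowers the barrier in 62, leaves it about the same in 21 and raises it in 17: this step is one of the 62 with the lower barrier; in SMD acetonitrile lowers this step's barrier.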